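The forecaster could see the two drawn structures, the list of bonds that change, and the level and medium of the calculation; it could see no energy, no distance and no bond order. The reactant is `C/C(N)=C(/N)C(=O)C#N`, with labels `C/[C:3](=[C:8](/N)[C:4](=[O:2])[C:5]#N)[NH2:7]`, and the product is `C[C:3]([NH2:7])([C:5]#N)[C:8](N)=[C:4]=[O:2]`. As drawn, the cyano carbon C5 is bonded to the acyl carbon C4, which is joined through C8 to C3, the carbon that carries a methyl group and the amino nitrogen N7. In the product the cyano group stands on C3. C3-C5 forms and C4-C5 breaks. C4-C8 rises to a double bond and C8-C3 drops to a single bond, so that C8, C4 and O2 make up a ketene unit. The reacting atoms C3, C8, C4 and C5 form a ring of four atoms at the transition state.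

From these structures the forecaster reasoned toward a polarized migration. It reasoned that the two amino groups would load C3 with electron density, which is probably mistaken: in the reactant only the one on C8 is placed to do so, while N7 pushes density toward C8 and the acyl group. The departing cyano group was expected to carry cyanide-like character, while C3 was expected to take on iminium-like character supported by its nitrogen. The forecaster judged the cyano group a good migrating group on that account. Against this, the forecaster argued that a four-centre geometry with no solvent to help charge separation should be costly. The forecaster thought that the product would give up the extended conjugation of the reactant in exchange for a ketene, and that the step should therefore cost energy. The forecaster inferred from this that the transition state would be late. The cyano group was pictured by the forecaster as a bridge between C3 and C4, and the two distances to C5 were expected to lie close to one another.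

The geometry of the saddle point comes next. The calculation gives C3-C5 at 1.98 Å and C4-C5 at 1.96 Å at the transition state. For reference, the same path has C4-C5 at 1.48 Å at the reactant end of the path and C3-C5 at 1.49 Å at the product end of the path.

How far each bond has changed needs a convention: bond orders are Wiberg bond orders in the IAO basis and charges are IAO charges, at B3LYP-D3(BJ)/def2-SVP. By that count the calculation gives a C3-C5 bond order of 0.41 at the transition state and a C4-C5 bond order of 0.40. In terms of progress, C3-C5 has made 42% of its change in bond order, and C4-C5 has made 60% of its change in bond order. On average the two forming and breaking bonds stand at 51% of their change in bond order. The backbone of the four-membered ring shows a C4-C8 bond order of 1.46 and a C8-C3 bond order of 1.00. The bond from C3 to its nitrogen appears with a C3-N7 bond order of 1.35. On the question of polarization, the migrating carbon is found as C5 with a charge of 0.09 e at the reactant end of the path and as C5 with a charge of -0.10 e at the transition state. Its destination is found as C3 with a charge of 0.18 e at the reactant end of the path and as C3 with a charge of 0.24 e at the transition state. As to the course of the path, the path has a single stage.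

The energies also need a convention: energies are given in electronic energy at M06-2X/def2-TZVP//B3LYP-D3(BJ)/def2-SVP in the gas phase, unless something else is named, and a barrier is counted from the minimum at the reactant end of the path. The calculation gives a reaction energy of 20.4 kcal/mol in electronic energy between the minima at the two ends of the path at M06-2X/def2-TZVP//B3LYP-D3(BJ)/def2-SVP in the gas phase. For the height of the saddle point, on this one geometry the barrier in electronic energy above the minimum at the reactant end of the path in the gas phase comes to 56.9 kcal/mol at B3LYP-D3(BJ)/def2-SVP, 55.9 kcal/mol at ωB97M-V/def2-TZVP and 57.8 kcal/mol at M06-2X/def2-TZVP.

The verdicts can now be set out item by item. On the barrier: the blind forecast of 38.0 kcal/mol for the barrier in electronic energy above the minimum at the reactant end of the path at M06-2X/def2-TZVP//B3LYP-D3(BJ)/def2-SVP in the gas phase came out 19.8 kcal/mol too low. On the position of the transition state: the blind forecast that the transition state would be late does not hold: the transition state is central. On the forming bond: the blind forecast of 2.10 Å for C3-C5 at the transition state came out 0.12 Å too long, which counts as a hit. On the breaking bond: the forecast of 2.00 Å for C4-C5 came out 0.04 Å too long, which counts as a hit.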